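Exam question: for the step `CC(C)C[SiH2:3][C:2](C)=[O:5]>>CC(C)C[SiH2:3][O:5][C:2]C`, how high is the barrier, how long are the two changing bonds at the transition state, and where along the path does that transition state lie?

A forecaster could see the two structures and the bonds that change, and could see no computed number of any kind. On the left, Si3 carries two hydrogens and an isobutyl group and is bonded to C2. C2 carries a methyl group and a double bond to O5. On the right, O5 stands between Si3 and C2, and C2 has only two neighbours left, the methyl group and O5. The right-hand side keeps the isobutyl group and both hydrogens on Si3, and the methyl group stays on C2. Si3-O5 forms, Si3-C2 breaks, and C2-O5 drops to a single bond. As drawn, from left to right, this step is a 1,2-shift of silicon from carbon to oxygen in an acylsilane.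

The forecaster pictured a tight three-membered arrangement with Si3 bridging C2 and O5. The forecaster reasoned that silicon was large and would readily accept such a bridging, pentacoordinate-like situation. It reasoned that the oxygen lone pair would help guide silicon across, and that this would keep the barrier from being prohibitive. The forecaster argued that the divalent carbon on the right would lie well above the reactant. It concluded that the transition state should look more like the product than the reactant, and so should be late. The silicon-carbon bond should then be substantially stretched, and the silicon-oxygen bond should already be fairly short. It guessed a length for each of these two bonds, and it guessed a value for the barrier.

The calculation takes these points one at a time, and geometry comes before energy. Two bonds at silicon carry the geometry of this step, and the question of length begins at Si3-C2. The optimised structures have Si3-C2 at 1.95 Å at the reactant end of the path and Si3-C2 at 2.06 Å at the transition state. The forecast of 2.30 Å for Si3-C2 is 0.24 Å longer than the calculated value.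

The other side of the bridge is Si3-O5. Its computed distance is Si3-O5 at 1.84 Å. The forecast of 1.82 Å for Si3-O5 is 0.02 Å shorter than the calculated value and counts as a hit. The optimised product end has Si3-O5 at 1.74 Å at the product end of the path.

What connects the two ends? The path has a single stage. Next comes the question of position: how far have the bonds come at the transition state? By bond order is meant the Wiberg bond order in the IAO basis, by charge the IAO charge, at B3LYP-D3(BJ)/def2-SVP. The calculation finds Si3-O5 with a bond order of 0.45 at the transition state, Si3-C2 with a bond order of 0.46 and C2-O5 with a bond order of 1.60. For the two bonds at silicon, Si3-O5 stands at 63% of its change in bond order, and Si3-C2 stands at 50% of its change in bond order. The two forming and breaking bonds have made 56% of their change in bond order on average, with a synchronicity of 0.89 at the transition state. The blind forecast that the transition state would be late does not hold: the transition state is central.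

The three reacting atoms can also be read by their charges. The calculation assigns Si3 with a charge of 0.68 e at the reactant end of the path, C2 with a charge of 0.15 e and O5 with a charge of -0.38 e. The corresponding values are Si3 with a charge of 0.93 e at the transition state, C2 with a charge of 0.06 e and O5 with a charge of -0.45 e.

The remaining question is energy. Energies are given in electronic energy at ωB97M-V/def2-TZVP//B3LYP-D3(BJ)/def2-SVP in the gas phase, unless something else is named, and a barrier is counted from the reactant at its lowest located minimum. Between the two sides of the step stands a reaction energy of 27.4 kcal/mol in electronic energy between the separate, relaxed molecules of the two sides at ωB97M-V/def2-TZVP//B3LYP-D3(BJ)/def2-SVP in the gas phase. The climb to the transition state comes out as a barrier of 30.3 kcal/mol in electronic energy above the reactant at its lowest located minimum at ωB97M-V/def2-TZVP//B3LYP-D3(BJ)/def2-SVP in the gas phase. The blind forecast of 32.0 kcal/mol for the barrier in electronic energy above the reactant at its lowest located minimum at ωB97M-V/def2-TZVP//B3LYP-D3(BJ)/def2-SVP in the gas phase lies 1.7 kcal/mol over the calculated value and counts as a hit.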